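Before trusting any number, a sceptic asks what stands where. The step as drawn is `C/[C:4]([CH3:3])=[CH:1]/[CH-:6][N+:7]#[C:8]c1ccc(C#N)cc1>>C[C:4](=[CH2:3])/[CH:1]=[CH:6]\[N:7]=[CH:8]\c1ccc(C#N)cc1`. C8 carries a benzene ring that bears a cyano group opposite the point of attachment. N7 holds a formal positive charge and is triply bonded to C8; C6, next to it, holds a formal negative charge. C6 is joined to C1, C1 is double-bonded to C4, and C4 carries two methyl groups, one of which is C3, the carbon that gives up H3.

As drawn, from left to right, this step is a [1,6] shift of hydrogen from a methyl group, cis to the dipole on the far carbon of the vinyl group, to the nitrile carbon of a C-vinyl nitrile ylide, giving a 2-azatriene.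

What must change in it? H3-C3 breaks and H3-C8 forms. C3-C4 rises to a double bond, C1-C6 rises to a double bond, C4-C1 drops to a single bond, and N7-C8 drops to a double bond.

The saddle point and the minima on both sides were optimised at B3LYP-D3(BJ)/def2-SVP, and each other level here is a single point on those geometries. That leaves questions open. How high is the barrier at the level of the geometry? How much does the number differ at another level, and in which direction? One convention comes ahead of any energy: unless something else is named, an energy here is an electronic energy at B3LYP-D3(BJ)/def2-SVP in the gas phase and a barrier is counted from the reactant at its lowest located minimum.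

What does a change of level alone do for this move of H3? With B3LYP-D3(BJ)/def2-SVP as the reference, B3LYP/6-31G(d)//B3LYP-D3(BJ)/def2-SVP gives a barrier, counted from the reactant at its lowest located minimum, that is 2.9 kcal/mol higher, in electronic energy in the gas phase. And when only the basis set of the reference is exchanged? With B3LYP-D3(BJ)/def2-SVP as the reference, B3LYP-D3(BJ)/def2-TZVP//B3LYP-D3(BJ)/def2-SVP gives a barrier, counted from the reactant at its lowest located minimum, that is 1.6 kcal/mol higher, in electronic energy in the gas phase. Two levels with other functionals remain to be asked about. What does the first of them give for the same saddle point? With B3LYP-D3(BJ)/def2-SVP as the reference, ωB97M-V/def2-TZVP//B3LYP-D3(BJ)/def2-SVP gives a barrier, counted from the reactant at its lowest located minimum, that is 2.6 kcal/mol higher, in electronic energy in the gas phase. And the second? With B3LYP-D3(BJ)/def2-SVP as the reference, ωB97X-D/def2-TZVP//B3LYP-D3(BJ)/def2-SVP gives a barrier, counted from the reactant at its lowest located minimum, that is 2.3 kcal/mol higher, in electronic energy in the gas phase.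

Where does the barrier itself stand at each of these levels? On the geometries optimised at B3LYP-D3(BJ)/def2-SVP, the saddle point's and those of the minima on both sides, the barrier in electronic energy above the reactant at its lowest located minimum in the gas phase comes to 12.5 kcal/mol at B3LYP-D3(BJ)/def2-SVP, 15.4 kcal/mol at B3LYP/6-31G(d), 14.1 kcal/mol at B3LYP-D3(BJ)/def2-TZVP, 15.1 kcal/mol at ωB97M-V/def2-TZVP and 14.8 kcal/mol at ωB97X-D/def2-TZVP.

What of the other end of the step, where `C=C(C)/C=C\N=C\c1ccc(C#N)cc1` stands against `CC(C)=C[CH-][N+]#Cc1ccc(C#N)cc1`? The reference comes first, with a reaction energy that comes to -25.1 kcal/mol between the reactant and the product, each at its lowest located minimum, in electronic energy at B3LYP-D3(BJ)/def2-SVP in the gas phase. Next the calculation has a reaction energy that comes to -24.8 kcal/mol between the reactant and the product, each at its lowest located minimum, in electronic energy at B3LYP/6-31G(d)//B3LYP-D3(BJ)/def2-SVP in the gas phase. Beside it stands a reaction energy that comes to -25.2 kcal/mol between the reactant and the product, each at its lowest located minimum, in electronic energy at B3LYP-D3(BJ)/def2-TZVP//B3LYP-D3(BJ)/def2-SVP in the gas phase. Then comes a reaction energy that comes to -28.0 kcal/mol between the reactant and the product, each at its lowest located minimum, in electronic energy at ωB97M-V/def2-TZVP//B3LYP-D3(BJ)/def2-SVP in the gas phase. The last of the five levels yields a reaction energy that comes to -26.0 kcal/mol between the reactant and the product, each at its lowest located minimum, in electronic energy at ωB97X-D/def2-TZVP//B3LYP-D3(BJ)/def2-SVP in the gas phase.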